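`COC(=O)[C:9]#[N+:6][N-:5]C.C[C:1]#[C:8]C1OCCO1`

Two bonds have to be made, C9-C1 and N5-C8, and as drawn none has to be broken outright: `COC(=O)[C:9]#[N+:6][N-:5]C.C[C:1]#[C:8]C1OCCO1>>COC(=O)[c:9]1[n:6][n:5](C)[c:8](C2OCCO2)[c:1]1C`. The step drawn here, read from left to right, is a 1,3-dipolar cycloaddition of a nitrile imine to an alkyne.

The nitrile imine `C[N-:5][N+:6]#[C:9]C(=O)OC` is a chain of three reacting atoms, C9, N6 and N5. C9 is joined to N6 by a triple bond and carries a methyl ester group through the carbonyl carbon. N6 bears the formal positive charge and is singly bonded to N5, which bears the formal negative charge and a methyl group. The alkyne `C[C:1]#[C:8]C1OCCO1` has its triple bond, C1-C8, inside the chain, with a different group at each end. C1 carries a methyl group. C8 carries a cyclic acetal, a ring of five atoms, three carbons and two oxygens, attached through the carbon that stands between the two oxygens.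

C9 and N5, the two ends of the nitrile imine, are the atoms that take up the alkyne carbons. The triple bond C9-N6 drops to a double bond, and the triple bond C1-C8 drops to a double bond. The product `COC(=O)[c:9]1[n:6][n:5](C)[c:8](C2OCCO2)[c:1]1C` is a pyrazole, a new ring of five atoms with no formal charges: C9 now bears the ester group and C1, C1 its methyl group and C9, C8 the acetal ring and N5, and N5 its methyl group and C8.

Counted from the complex of the two partners: electronic energies, gas phase, geometries from B3LYP-D3(BJ)/def2-SVP throughout. -1.9 kcal/mol: by so much this step's barrier moves from M06-2X/def2-TZVP, 14.6 kcal/mol, to ωB97M-V/def2-TZVP, 12.7 kcal/mol. In its class the 121 steps computed alike have a median move of -1.3 kcal/mol; the middle eight tenths reach from -1.9 kcal/mol to -0.9 kcal/mol: this step lies at the lower edge of that span. For a next step computed alike expect the barrier at ωB97M-V/def2-TZVP within 0.6 kcal/mol of its barrier at M06-2X/def2-TZVP plus the class's median: among the steps counted the allowance covered eight of ten or more. With no median added, this step's two barriers, 14.6 kcal/mol and 12.7 kcal/mol, are 1.9 kcal/mol apart; the class's median added gives a sum of 13.3 kcal/mol, 0.6 kcal/mol away: within the allowance. This step is itself among the 121 steps counted.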